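`CC(=O)/[CH:9]=[N+:3](/C)[O-:6].N#CC[C:7]#[CH:5]>>CC(=O)[C@@H:9]1[N:3](C)[O:6][CH:5]=[C:7]1CC#N`

`CC(=O)/[CH:9]=[N+:3](/C)[O-:6].CC(C)C[C:7]#[CH:5]>>CC(=O)[C@H:9]1[N:3](C)[O:6][CH:5]=[C:7]1CC(C)C`

The pair shown is made of two reactions of a single class: each time, from left to right as drawn, a 1,3-dipolar cycloaddition of a nitrone to an alkyne.

Both reactions use the same nitrone on the left-hand side, `CC(=O)/[CH:9]=[N+:3](/C)[O-:6]`: C9 carries an acetyl group and a hydrogen and is double-bonded to N3, N3 carries a methyl group and a positive charge, and O6 on N3 carries the negative charge. Beside it stands a terminal alkyne with a hydrogen on C5 and a substituent on C7: `N#CC[C:7]#[CH:5]` in the cyanomethyl member, `CC(C)C[C:7]#[CH:5]` in the isobutyl member. The right-hand side of each reaction is a single molecule, `CC(=O)[C@@H:9]1[N:3](C)[O:6][CH:5]=[C:7]1CC#N` in the cyanomethyl member and `CC(=O)[C@H:9]1[N:3](C)[O:6][CH:5]=[C:7]1CC(C)C` in the isobutyl member. It holds a five-membered ring of C9, N3, O6, C5 and C7, and it carries neither of the two formal charges. In both members, C9-C7 forms and O6-C5 forms, and these two new bonds close the ring. C9-N3 drops to a single bond. The triple bond C7-C5 is a double bond on the right-hand side. The one group that changes is the substituent on C7, cyanomethyl in one member and isobutyl in the other. On both sides it sits directly on C7, an atom whose bonds change.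

Two reaction energies within 1.0 kcal/mol of each other are too close to call; otherwise the more negative one is named as the lower; only the level changes; the reaction energies stay electronic and in the gas phase; either member's reaction energy is a difference between the separate, relaxed molecules of the two sides: right-hand side less left-hand side; the four numbers rest on the structures optimised at B3LYP-D3(BJ)/def2-SVP.

The cyanomethyl member has a reaction energy of -50.7 kcal/mol at B3LYP-D3(BJ)/def2-SVP, the isobutyl member one of -47.3 kcal/mol: a difference of 3.4 kcal/mol, and the cyanomethyl member lies lower.

At ωB97M-V/def2-TZVP the reaction energy of the cyanomethyl member is -52.9 kcal/mol and that of the isobutyl member -49.2 kcal/mol: a difference of 3.7 kcal/mol, and the cyanomethyl member lies lower.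

The isobutyl member's reaction energy less the cyanomethyl member's equals the energy of an exchange on paper, in which the isobutyl member's reaction runs forwards and the cyanomethyl member's backwards.

As the level changes, the cyanomethyl member's reaction energy shifts by -2.2 kcal/mol, the isobutyl member's by -1.9 kcal/mol; that takes the difference from +3.4 kcal/mol to +3.7 kcal/mol: a change of 0.3 kcal/mol.

From 451 reactions of this class 474 pairs were formed and counted: the median sizes are 1.0 kcal/mol for the shift of a reaction energy and 0.7 kcal/mol for the change of a difference; in eight pairs out of ten the change stays at 1.9 kcal/mol or less; 310 pairs can be ranked at B3LYP-D3(BJ)/def2-SVP, and at ωB97M-V/def2-TZVP the ranking is unchanged in 280, reversed in 1 and lost, as too close, in 29; the pairs counted for the class include this pair.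

Looking ahead to the next pair of this class, no correction is applied: the difference at B3LYP-D3(BJ)/def2-SVP is taken over at ωB97M-V/def2-TZVP, and eight times out of ten that misses by 1.9 kcal/mol or less; of the 310 ranked pairs the ranking survives in 280; single reaction energies are shifted more, but less than twice as much: 1.0 kcal/mol against 0.7 kcal/mol in the median; the 1.9 kcal/mol reflects how the differences scatter, not how accurate either level is.

Held against that rule, this pair's difference changes by 0.3 kcal/mol, within the rule's 1.9 kcal/mol; and the cyanomethyl member keeps the lower reaction energy from B3LYP-D3(BJ)/def2-SVP to ωB97M-V/def2-TZVP.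

How often such an estimate holds was counted on some computed cases of the class; for further cases it may hold less often.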